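Question: what is the barrier of the step `C[Se:1]c1c(F)c(F)c(F)c(F)c1F.C1CC1[C:5](=[O:6])[O:4][OH:7]>>C[Se@@:1](c1c(F)c(F)c(F)c(F)c1F)=[O:7].C1CC1[C:5]([OH:6])=[O:4]`, and which numbers can be quoted for its one saddle point?

Se1-O7 and H7-O6 have to be made, and O7-H7 and O7-O4 have to be broken. In the drawn structures, O4-C5 rises to a double bond and C5-O6 drops to a single bond. So O7 leaves the peracid for Se1, and H7 passes from O7 to O6. As drawn, from left to right, this step is an oxidation of a selenide to the selenoxide by a peracid. How high is the saddle point above the starting molecules? Does that height stay the same from one kind of energy to the next, and where does the step end up?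

Here the level is ωB97M-V/def2-TZVP//B3LYP-D3(BJ)/def2-SVP in the gas phase, energies are told in electronic energy and a barrier is measured from the separated molecules, save where something else is named. The bare electronic energy is the starting place, and there the step has a barrier of 19.4 kcal/mol at ωB97M-V/def2-TZVP//B3LYP-D3(BJ)/def2-SVP in the gas phase, in electronic energy, above the separated molecules. Zero-point energy is the next term to bring in, and with it the step shows a barrier of 19.1 kcal/mol at ωB97M-V/def2-TZVP//B3LYP-D3(BJ)/def2-SVP in the gas phase, in electronic energy with zero-point energy, above the separated molecules. Enthalpy comes next, and the calculation places the step at a barrier of 19.1 kcal/mol at ωB97M-V/def2-TZVP//B3LYP-D3(BJ)/def2-SVP in the gas phase, in enthalpy, above the separated molecules. Free energy is the following kind, and there the step has a barrier of 31.2 kcal/mol at ωB97M-V/def2-TZVP//B3LYP-D3(BJ)/def2-SVP in the gas phase, in free energy (harmonic, 1 atm), above the separated molecules. Told as a shift, going from electronic energy to free energy (harmonic, 1 atm) at B3LYP-D3(BJ)/def2-SVP in the gas phase raises the barrier, counted from the separated molecules, by 11.8 kcal/mol.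

The treatment of low modes after Grimme gives each vibration an entropy between that of a harmonic oscillator and that of a free rotor, the softer the vibration the closer to the rotor, while zero-point energy and enthalpy stay harmonic. With that treatment the step has a barrier of 32.9 kcal/mol at ωB97M-V/def2-TZVP//B3LYP-D3(BJ)/def2-SVP in the gas phase, in free energy (low modes after Grimme, 1 atm), above the separated molecules.

The standard state remains to be changed. For the harmonic free energy, that change leads to a barrier of 29.3 kcal/mol at ωB97M-V/def2-TZVP//B3LYP-D3(BJ)/def2-SVP in the gas phase, in free energy (harmonic, 1 M), above the separated molecules. For the treatment after Grimme, it leads to a barrier of 31.0 kcal/mol at ωB97M-V/def2-TZVP//B3LYP-D3(BJ)/def2-SVP in the gas phase, in free energy (low modes after Grimme, 1 M), above the separated molecules.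

What remains is where the step leads. The step shows a -31.2 kcal/mol reaction energy at B3LYP-D3(BJ)/def2-SVP in the gas phase, in electronic energy, between the minima at the two ends of the path. The calculation finds a -33.1 kcal/mol reaction energy at ωB97M-V/def2-TZVP//B3LYP-D3(BJ)/def2-SVP in the gas phase, in electronic energy, between the minima at the two ends of the path.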